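The question is how high the barrier of the step below is, and how the quoted value depends on the kind of energy and the level of theory.

In `COc1ccc([C:3]2=[CH:7][CH2:5][S:8](=O)(=O)[C@H:6]2C)cc1>>COc1ccc(/[C:3]([CH:7]=[CH2:5])=[CH:6]\C)cc1.O=[S:8]=O`, the para-methoxyphenyl group sits on C3, the methyl group sits on C6, and C5 is a methylene. The ring of the reactant has five atoms, with S8 carrying two oxygens and standing between C5 and C6, while C3 and C7 share the ring double bond. C5-S8 and C6-S8 break. C5-C7 rises to a double bond, C3-C6 rises to a double bond, and C7-C3 drops to a single bond.

The step drawn here, read from left to right, is a cheletropic loss of sulfur dioxide from a 3-sulfolene to a diene.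

The forecaster pictured one concerted motion through a pericyclic transition state. The forecaster argued that the methyl group on C6 should stabilise radical or allylic character at that carbon. It reasoned that the aryl group on C3 should conjugate with the delocalised system of the transition state. The forecaster concluded that each group should bring the barrier slightly below that of a bare ring. For the reaction energy, the forecaster reasoned that two broken carbon-sulfur bonds would cost more than one added carbon-carbon pi bond repays. The forecaster expected the conjugation of the diene with the aryl ring to offset part of that cost. The step should still be uphill in electronic energy.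

Barriers are counted from the minimum at the reactant end of the path; unless something else is named they are given in electronic energy, in the gas phase, at ωB97M-V/def2-TZVP//B3LYP-D3(BJ)/def2-SVP. The calculation finds a 32.6 kcal/mol barrier in electronic energy above the minimum at the reactant end of the path at ωB97M-V/def2-TZVP//B3LYP-D3(BJ)/def2-SVP in the gas phase. The blind forecast of 35.0 kcal/mol for the barrier in electronic energy above the minimum at the reactant end of the path at ωB97M-V/def2-TZVP//B3LYP-D3(BJ)/def2-SVP in the gas phase lies 2.4 kcal/mol over the calculated value.

The answer depends on the kind of energy quoted. Zero-point energy brings the next figure, a 30.6 kcal/mol barrier in electronic energy with zero-point energy above the minimum at the reactant end of the path at ωB97M-V/def2-TZVP//B3LYP-D3(BJ)/def2-SVP in the gas phase. Enthalpy comes out as a 30.9 kcal/mol barrier in enthalpy above the minimum at the reactant end of the path at ωB97M-V/def2-TZVP//B3LYP-D3(BJ)/def2-SVP in the gas phase. For free energy the figure is a 30.0 kcal/mol barrier in free energy (harmonic, 1 atm) above the minimum at the reactant end of the path at ωB97M-V/def2-TZVP//B3LYP-D3(BJ)/def2-SVP in the gas phase. The treatment of low modes gives a 30.1 kcal/mol barrier in free energy (low modes after Grimme, 1 atm) above the minimum at the reactant end of the path at ωB97M-V/def2-TZVP//B3LYP-D3(BJ)/def2-SVP in the gas phase.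

The standard state of a free energy of dissolved species is the reference concentration, taken as molar, at which every species is counted. On that scale the harmonic treatment has a 30.0 kcal/mol barrier in free energy (harmonic, 1 M) above the minimum at the reactant end of the path at ωB97M-V/def2-TZVP//B3LYP-D3(BJ)/def2-SVP in the gas phase. The low-mode treatment has a 30.1 kcal/mol barrier in free energy (low modes after Grimme, 1 M) above the minimum at the reactant end of the path at ωB97M-V/def2-TZVP//B3LYP-D3(BJ)/def2-SVP in the gas phase.

The answer also depends on the level of theory. Keeping the structures of the saddle point and of the minima on both sides as B3LYP-D3(BJ)/def2-SVP gave them, the barrier in electronic energy above the minimum at the reactant end of the path in the gas phase is 19.7 kcal/mol at B3LYP-D3(BJ)/def2-SVP, 31.3 kcal/mol at PBE0-D3(BJ)/def2-TZVP, 32.5 kcal/mol at ωB97X-D/def2-TZVP and 32.6 kcal/mol at ωB97M-V/def2-TZVP. Set against the level of the geometry, in electronic energy in the gas phase, the change from B3LYP-D3(BJ)/def2-SVP to PBE0-D3(BJ)/def2-TZVP//B3LYP-D3(BJ)/def2-SVP raises the barrier, counted from the minimum at the reactant end of the path, by 11.6 kcal/mol. In electronic energy in the gas phase, the change from B3LYP-D3(BJ)/def2-SVP to ωB97X-D/def2-TZVP//B3LYP-D3(BJ)/def2-SVP raises the barrier, counted from the minimum at the reactant end of the path, by 12.9 kcal/mol.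

There remains the end of the path. The step has a 2.1 kcal/mol reaction energy in electronic energy between the minima at the two ends of the path at B3LYP-D3(BJ)/def2-SVP in the gas phase. It also has a 15.3 kcal/mol reaction energy in electronic energy between the minima at the two ends of the path at ωB97M-V/def2-TZVP//B3LYP-D3(BJ)/def2-SVP in the gas phase. The blind forecast of 12.0 kcal/mol for the reaction energy in electronic energy between the minima at the two ends of the path at ωB97M-V/def2-TZVP//B3LYP-D3(BJ)/def2-SVP in the gas phase lies 3.3 kcal/mol under the calculated value.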